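The bonds to be made and broken can be read off the labelled reaction `C=[N:4][CH:3](O)[O:2][C:9](C)(C)C>>C=[N:4][C:9](C)(C)C.O[CH:3]=[O:2]`. C9-N4 forms, C9-O2 and C3-N4 break, and C3-O2 rises to a double bond. The reactant, `C=[N:4][CH:3](O)[O:2][C:9](C)(C)C`, carries on C3 a hydrogen, a hydroxyl group, O2 and N4. O2 links C3 to C9, the central carbon of a tertiary butyl group, and N4 is joined by a double bond to a methylene end. Two molecules stand on the right of the arrow. In `C=[N:4][C:9](C)(C)C` the tertiary butyl group sits on N4, and the methylene end is still double-bonded to N4. In `O[CH:3]=[O:2]` C3 keeps its hydrogen and its hydroxyl group. C9 thus changes partner, from O2 to N4, and C3 gives up N4 while it keeps O2. Counting neighbours makes the exchange plain: C3 has four on the left and three on the right, O2 has two on the left and one on the right, and N4 has two on both sides, with C9 in the place of C3. The hydroxyl group and the double bond to the methylene end stand unchanged on the two sides of the arrow. C9, O2, C3 and N4 are the reacting atoms, and at the transition state they form a ring of four atoms.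

Several things are open. How high does the path climb on the way across this ring? Where along the stretch in which the bonds change does the transition state lie? Do the bonds change together or one after the other? And where does the product end lie relative to the reactant end?

For all the energies that come, the level is B3LYP-D3(BJ)/def2-SVP in the gas phase and the energies are given in electronic energy, unless something else is named; a barrier is counted from the minimum at the reactant end of the path. Throughout, by bond order is meant the Wiberg bond order in the IAO basis. On the climb, the place to look is C9, with its distances to O2 and to N4, and beside them the link between C3 and N4. 26% into the stretch of the path in which the bonds change, the electronic energy at B3LYP-D3(BJ)/def2-SVP in the gas phase stands at 59.9 kcal/mol above the minimum at the reactant end of the path; C9-N4 is 2.44 Å long (bond order 0.15), C9-O2 is 2.23 Å long (0.42), C3-N4 is 1.49 Å long (0.90).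

The next thing to locate is the saddle point itself. The transition state lies at 35% of the stretch of the path in which the bonds change, and judged by how far the bond changes have come, the transition state is early. Crossing this ring means a barrier in electronic energy above the minimum at the reactant end of the path at B3LYP-D3(BJ)/def2-SVP in the gas phase that comes to 62.4 kcal/mol. Beside it stands a barrier in electronic energy above the minimum at the reactant end of the path at ωB97M-V/def2-TZVP//B3LYP-D3(BJ)/def2-SVP in the gas phase that comes to 66.8 kcal/mol.

Now comes the sequence of the bond changes, with three bonds to compare. Along the path C9-O2 changes before C9-N4, and along the path C9-O2 changes before C3-N4. Position by position, C9-O2 reaches half of its change at 24% of the stretch of the path in which the bonds change, C9-N4 reaches half of its change at 47% of that stretch, and C3-N4 reaches half of its change at 71% of that stretch. Seen as a whole, the path has a single stage.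

Toward the close of the stretch, the points to look at are how firmly N4 holds C9 and what remains of the link between C3 and N4. 99% into the stretch of the path in which the bonds change, the electronic energy at B3LYP-D3(BJ)/def2-SVP in the gas phase stands at 1.1 kcal/mol below the minimum at the reactant end of the path; C9-N4 is 1.47 Å long (bond order 0.97), C9-O2 is 3.04 Å long (0.00), C3-N4 is 2.19 Å long (0.16). The point at 99% of that stretch is not the path's end: its energy stands 8.9 kcal/mol above the minimum at the product end of the path. The calculation gives a reaction energy of -10.0 kcal/mol in electronic energy between the minima at the two ends of the path at B3LYP-D3(BJ)/def2-SVP in the gas phase.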